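The bonds to be made and broken, named by their atom labels, stand in the drawn reaction `CC(N)[CH:7]=[CH2:2].C=[CH:9][O:4]N>>C=[CH:9][CH:7](C(C)N)[CH2:2][O:4]N`. The steps of one class all share one pattern of changing bonds between the same elements; in this step a carbon-carbon bond forms, a carbon-oxygen bond forms, a carbon-oxygen bond breaks and a carbon-carbon double bond becomes a single bond; the members are steps that start from two molecules, taken from a public data set and computed anew. Membership goes by the changing bonds and by which of them share an atom, not by what else the molecules bear; the largest member has 10 non-hydrogen atoms. C7-C9 and C2-O4 are the two bonds that form, C9-O4 is the one that breaks, and C7-C2 drops to a single bond. One reactant is a terminal alkene: C2 is its methylene end and bears two hydrogens, while C7 bears one hydrogen and a saturated carbon, which in turn carries a methyl group and an amino group. The other reactant has a vinyl group on oxygen: C9 bears one hydrogen, is double-bonded to a terminal methylene carbon and is singly bonded to O4, and O4 is bonded on its other side to the nitrogen of an amino group. At the saddle point, the reacting atoms C7, C2, O4 and C9 form a ring of four atoms. In the product, C7 is a saturated carbon bearing one hydrogen, the amine-bearing carbon, C2 and the vinyl group through C9. C2 is a methylene carbon bonded to O4, and C9 bears C7 where it bore O4.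
Geometries from B3LYP-D3(BJ)/def2-SVP; on them electronic energies in the gas phase, barriers from the separated molecules. Between B3LYP-D3(BJ)/def2-SVP and ωB97M-V/def2-TZVP this step's barrier moves by +8.9 kcal/mol: from 60.9 kcal/mol to 69.8 kcal/mol. Over 179 steps of the class, computed alike, that change has a median of +5.3 kcal/mol; its middle eight tenths run from +2.7 kcal/mol to +9.2 kcal/mol: this step lies inside that span. The barrier at ωB97M-V/def2-TZVP of a next step computed alike is estimated by its barrier at B3LYP-D3(BJ)/def2-SVP with the class's median added, give or take 3.9 kcal/mol: of the steps counted, eight of ten or more bear that out. Taken as it is, this step's barrier at B3LYP-D3(BJ)/def2-SVP misses the one at ωB97M-V/def2-TZVP by 8.9 kcal/mol; once the median is added the distance is 3.6 kcal/mol (the sum: 66.2 kcal/mol): within the allowance. This step is itself among the 179 steps counted.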